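Start with the drawing, `CO[C:4](C[CH:6](C)[CH2:8][OH:5])=[O:1]>>CO[C:4]1([OH:1])C[CH:6]1C.[O:5]=[CH2:8]`: C4 is the carbonyl carbon of a methyl ester, with O1 on it, and C8 is a methylene bearing the hydroxyl group O5-H5. A carbon-carbon bond forms, a hydrogen-oxygen bond forms, a carbon-carbon bond breaks, a hydrogen-oxygen bond breaks, a carbon-oxygen single bond becomes a double bond and a carbon-oxygen double bond becomes a single bond: this step and the other members of its class, steps that start from one molecule, taken from two public data sets and computed anew, share this pattern of bonds. Membership goes by the changing bonds and by which of them share an atom, not by what else the molecule bears; the largest member has 10 non-hydrogen atoms. In the reactant `CO[C:4](=[O:1])C[CH:6](C)[CH2:8][OH:5]`, a methylene links C4 to C6, and C6 bears a methyl group, a hydrogen and C8. H5 changes partner: O5-H5 breaks and O1-H5 forms. On the carbon side, C6-C8 breaks and the new C6-C4 bond forms. C8-O5 rises to a double bond, and C4-O1 drops to a single bond. One molecule goes in and two come out. C8 and O5 leave as formaldehyde, `[CH2:8]=[O:5]`. The other product, `CO[C:4]1([OH:1])C[CH:6]1C`, has a new three-membered ring made of C4, C6 and the methylene; C4 now bears the hydroxyl group O1-H5 beside its methoxy group. At the saddle point, the reacting atoms C4, O1, H5, O5, C8 and C6 form a ring of six atoms. The two barriers told here count from the minimum at the reactant end of the path; in this class one molecule passes through the saddle point; all at B3LYP-D3(BJ)/def2-SVP in the gas phase, the geometries and harmonic frequencies too. To the electronic barrier is added the change in zero-point energy, the energy that a molecule's vibrations keep even at absolute zero. This step's barrier: 73.1 kcal/mol in electronic energy, 68.9 kcal/mol with zero-point energy; the correction is -4.2 kcal/mol. Over 162 counted steps of the class: a median correction of -3.3 kcal/mol, -4.6 kcal/mol to -2.2 kcal/mol for four in five; this step's correction lies inside that range. To estimate a further step of this class, take 3.3 kcal/mol off its electronic barrier and expect to be within 1.3 kcal/mol, as for at least four in five counted steps. On this step the rule predicts 69.8 kcal/mol, the calculation finds 68.9 kcal/mol, 0.9 kcal/mol away, inside the margin.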